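Read the groups off the drawing of `C[C:9]([CH+]/[CH:5]=[CH:8]/C)=[CH2:4]>>C[C+:9]1C=[CH:5][C@@H:8](C)[CH2:4]1`: C4 is a methylene end with two hydrogens and no other group, C9 next to it carries a methyl group, and C8 at the far end carries a methyl group and one hydrogen. The step drawn here, read from left to right, is a 4 pi electrocyclic ring closure of a pentadienyl cation.

The reactant holds a stretch of five carbons that runs from C4 through C9, then through a carbon with no label, then through C5, and ends at C8. The middle carbon of that stretch has one hydrogen and carries the formal positive charge. A double bond stands on each side of it: C4-C9 on one side, and C5-C8 on the other, drawn trans. C5 has one hydrogen and no other group. The drawing holds only carbon and hydrogen, seven carbons in all, and the reactant is an open chain with a single positive charge.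

C4 and C8 are the two ends of the stretch, and they are the atoms that join. C4-C8 forms, and nothing breaks. C4-C9 drops to a single bond, and C5-C8 drops to a single bond. The product is a five-membered carbon ring, closed by that new bond. Its double bond, also new, joins C5 to the carbon that held the charge in the reactant. The formal positive charge now stands on C9, beside its methyl group, and C8 is a stereocentre, drawn with one configuration.

Electronic energies in the gas phase, barriers from the reactant at its lowest located minimum; both levels on geometries from B3LYP-D3(BJ)/def2-SVP. Between B3LYP-D3(BJ)/def2-SVP and ωB97M-V/def2-TZVP this step's barrier moves by -2.2 kcal/mol: from 12.4 kcal/mol to 10.2 kcal/mol. The 188 steps of its class computed alike show -2.1 kcal/mol in the median for that change, eight of ten between -4.1 kcal/mol and -0.4 kcal/mol: this step lies inside that span. In eight of ten or more of these steps the class's median, added to the barrier at B3LYP-D3(BJ)/def2-SVP, gave the barrier at ωB97M-V/def2-TZVP to within 2.0 kcal/mol: on a next step of the class computed alike allow for that much. For this step the sum is 10.3 kcal/mol and the barrier at ωB97M-V/def2-TZVP 10.2 kcal/mol: 0.1 kcal/mol apart, within the allowance; without the median added the miss is 2.2 kcal/mol; this step is one of the 188 steps counted.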